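Student: In `O=[CH:7][N:1](O)[CH2:5][NH2:9]>>O[N:1]=[CH2:5].O=[CH:7][NH2:9]`, what actually happens to the bonds on the way from one molecule to two?

Begin with the bookkeeping. N9-C7 is the new bond. N1-C7 breaks, and C5-N9 breaks as well. The starting molecule `O=[CH:7][N:1](O)[CH2:5][NH2:9]` carries three groups on N1: a hydroxyl group, the formyl carbon C7 and the methylene carbon C5, and C5 in turn holds the amino nitrogen N9. On the product side the amino nitrogen is bonded to the formyl carbon in `O=[CH:7][NH2:9]`, while N1 and C5 stay joined to each other in `O[N:1]=[CH2:5]`, where the drawing shows them doubly bonded. C5-N1 rises to a double bond.

Now trace the atoms that take part: N1, C5, N9, C7, and back to N1. These are four atoms, and at the transition state the reacting atoms form a ring of four.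

The drawings leave several things open. Where do the atoms stand at the start of the stretch in which the bonds change, and what is the energy there? Do the two breaking bonds give way one after the other? Where on the path does the transition state lie? How high is the barrier?

Two conventions are needed for what comes next. For the energies, unless something else is named, an energy here is an electronic energy at B3LYP-D3(BJ)/def2-SVP in the gas phase, and a barrier is counted from the minimum at the reactant end of the path. For the bonds, by bond order is meant the Wiberg bond order in the IAO basis.

Look at the reactant end, and in particular at the distance between N9 and C7, which are unbonded in the drawn reactant, beside the two bonds that are still drawn as single bonds. In the calculation, 1% into the stretch of the path in which the bonds change, the electronic energy at B3LYP-D3(BJ)/def2-SVP in the gas phase stands at 12.2 kcal/mol above the minimum at the reactant end of the path; N9-C7 is 2.40 Å long (bond order 0.05), N1-C7 is 1.41 Å long (1.09), C5-N9 is 1.46 Å long (1.02).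

Next, turn to the two bonds that have to go. They share no atom: one is attached to the formyl carbon, the other to the methylene carbon, on opposite sides of the four-membered arrangement. Do they wait for each other? The computed bond orders say that along the path N1-C7 and C5-N9 change together. At the top the same pair can be asked about again, and there at the transition state, N1-C7 and C5-N9 are about equally far along.

Where is that top? Counted along the path, the transition state comes at 58% of the stretch of the path in which the bonds change.

How high is it? The path itself has a barrier of 57.0 kcal/mol in electronic energy above the minimum at the reactant end of the path at B3LYP-D3(BJ)/def2-SVP in the gas phase. A second energy evaluation on the same geometries yields a barrier of 57.4 kcal/mol in electronic energy above the minimum at the reactant end of the path at ωB97M-V/def2-TZVP//B3LYP-D3(BJ)/def2-SVP in the gas phase.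

Finally go to the product end and look at the same three contacts once more: the bond between the amino nitrogen and the formyl carbon, and the two separations that now lie between the fragments. Here 97% into the stretch of the path in which the bonds change, the electronic energy at B3LYP-D3(BJ)/def2-SVP in the gas phase stands at 22.2 kcal/mol above the minimum at the reactant end of the path; N9-C7 is 1.39 Å long (bond order 1.15), N1-C7 is 2.31 Å long (0.06), C5-N9 is 2.57 Å long (0.01).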